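A fluorophenyl ring sits on one end of an allyl chain and a cyanate group on the other: `Fc1cccc(/[CH:3]=[CH:2]/[CH2:1][O:9][C:7]#[N:5])c1>>Fc1cccc([C@@H:3]([N:5]=[C:7]=[O:9])[CH:2]=[CH2:1])c1`.

As drawn, from left to right, this step is a [3,3]-sigmatropic rearrangement of an allylic cyanate or thiocyanate to an isocyanate or isothiocyanate.

What does each reacting atom bear in the reactant? C3 bears one hydrogen and the ring, whose fluorine stands meta to the chain. C2 bears one hydrogen and is joined to C3 by a double bond, with the ring and C1 drawn trans across it. C1 is a methylene carbon, joined to C2 by a single bond and to O9. O9 links C1 to C7, and C7 is joined to N5 by a triple bond. N5 bears nothing beyond C7.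

Which bonds are made and broken? There are two: N5-C3 forms and O9-C1 breaks. The three-carbon chain is attached through oxygen at C1 on the left of the arrow and through nitrogen at C3 on the right.

What happens to the remaining bonds of the chain? C7-O9 rises to a double bond, and N5-C7 goes from a triple to a double bond. C1-C2 rises to a double bond, and C2-C3 drops to a single bond. The fluorophenyl ring takes part in none of these changes.

Which atoms take part? They are C1, C2, C3, N5, C7 and O9, and at the saddle point they form a ring of six atoms.

What is new in the product? C3 is now a stereocentre, drawn in one configuration. It bears hydrogen, the fluorophenyl ring, the isocyanate group through N5, and a vinyl group that ends in C1.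

Counted from the reactant at its lowest located minimum; in this class one molecule passes through the saddle point; all at B3LYP-D3(BJ)/def2-SVP in the gas phase, the geometries and harmonic frequencies too.

Zero-point energy is what a molecule's vibrations keep at absolute zero; a barrier takes in its change from starting point to saddle point.

This reaction's barrier: 13.4 kcal/mol in electronic energy, 12.0 kcal/mol with zero-point energy; the correction is -1.4 kcal/mol.

In the 168 reactions counted for this class the median correction is -0.9 kcal/mol, four in five from -1.4 kcal/mol to -0.6 kcal/mol.

Taking 0.9 kcal/mol off the electronic barrier of each of these reactions gave the one with zero-point energy to within 0.5 kcal/mol in at least four cases in five: the margin to keep.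

Here: 13.4 kcal/mol less 0.9 kcal/mol leaves 12.5 kcal/mol, against 12.0 kcal/mol computed: 0.5 kcal/mol apart, inside the margin.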